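All the forecaster had to go on was a drawing, the list of bonds that change, and the names of the level and the medium. It saw no energy, no length and no charge from the calculation. The step as drawn is `Br[B:2](Br)[C@H:3]1[CH:8]=[CH:5][CH:9]=[CH:6]1>>Br[B:2](Br)[C@@H:8]1[CH:3]=[CH:6][CH:9]=[CH:5]1`. Read it as you would read any scheme. The molecule is a five-membered carbon ring carrying a dibromoboryl group. On the left, B2 is bonded to C3, the one saturated ring carbon, and the ring double bonds are C8-C5 and C9-C6. On the right, B2 is bonded to C8, and the ring double bonds are C3-C6 and C5-C9. So B2-C3 breaks and B2-C8 forms, while the double bonds change places around the ring.

The step drawn here, read from left to right, is a [1,5]-sigmatropic shift of a boryl group around a cyclopentadiene ring.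

The molecules on the two sides of this step are the same, though atoms have changed places: the step is degenerate.

The forecaster reasoned that a step with the same compound at both ends must pass through a symmetric transition state. The forecaster concluded that B2 should bridge C3 and C8 about equally and that the transition state should be central. For the barrier, the forecaster pictured the empty orbital on boron overlapping the pi system of the ring as B2-C3 lengthened. That overlap should keep the migrating group bonded all the way, and the fragment left on the ring should be well stabilised. The forecaster expected the bromines to feed lone-pair density into the empty orbital and to raise the barrier a little. Boron should still remain strongly electron deficient, and the forecaster judged the barrier from that balance. For the lengths, the forecaster assumed an ordinary boron-carbon single bond as the baseline. The forecaster reasoned that both partial bonds should be stretched by the same amount, so B2-C3 and B2-C8 should come out equal.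

Now for the calculation. The level is ωB97M-V/def2-TZVP//B3LYP-D3(BJ)/def2-SVP in the gas phase and the energies are given in electronic energy with zero-point energy, unless something else is named; a barrier is counted from the minimum at the reactant end of the path. For the whole step it has a reaction energy of 0.0 kcal/mol in electronic energy with zero-point energy between the minima at the two ends of the path at ωB97M-V/def2-TZVP//B3LYP-D3(BJ)/def2-SVP in the gas phase. The climb comes out as a 5.3 kcal/mol barrier in electronic energy with zero-point energy above the minimum at the reactant end of the path at ωB97M-V/def2-TZVP//B3LYP-D3(BJ)/def2-SVP in the gas phase. The blind forecast of 12.0 kcal/mol for the barrier in electronic energy with zero-point energy above the minimum at the reactant end of the path at ωB97M-V/def2-TZVP//B3LYP-D3(BJ)/def2-SVP in the gas phase lies 6.7 kcal/mol over the calculated value.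

What does the top of that climb look like? The structure there has a single imaginary frequency of 247i cm-1, and the path has a single stage. Of the stretching of the two forming and breaking bonds in the imaginary mode, B2-C8 makes up 51%. Of the stretching of the two forming and breaking bonds in the imaginary mode, B2-C3 makes up 49%.

Next come the lengths of the two bonds to boron. The two relaxed molecules show B2-C3 measuring 1.58 Å at the reactant end of the path and B2-C8 measuring 1.58 Å at the product end of the path. The optimised structure between them has B2-C3 measuring 1.74 Å at the transition state. The forecast of 1.80 Å for B2-C3 is 0.06 Å longer than the calculated value and counts as a hit. On the other side of the boron, that structure has B2-C8 measuring 1.74 Å. The forecast of 1.80 Å for B2-C8 is 0.06 Å longer than the calculated value and counts as a hit. B2-C8 at the transition state, 1.74 Å, and B2-C3, 1.74 Å, are about the same.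

Lengths alone leave the electrons out of the story, so bond orders and charges are the next things to read. By bond order is meant the Wiberg bond order in the IAO basis, by charge the IAO charge, at B3LYP-D3(BJ)/def2-SVP. The two bonds to boron carry a B2-C8 bond order of 0.59 at the transition state and a B2-C3 bond order of 0.59. Around the ring stand a C3-C6 bond order of 1.26 and a C8-C5 bond order of 1.26, and beside them a C5-C9 bond order of 1.45 and a C9-C6 bond order of 1.45.

On the charges, the boron pairs up as B2 with a charge of 0.08 e at the reactant end of the path and B2 with a charge of 0.04 e at the transition state. The carbon that lets go shows C3 with a charge of -0.25 e at the reactant end of the path and C3 with a charge of -0.20 e at the transition state. The carbon that takes up the boron shows C8 with a charge of -0.14 e at the reactant end of the path and C8 with a charge of -0.20 e at the transition state.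

That leaves the question of how far the two bonds have come. B2-C8 has made 58% of its change in bond order, and B2-C3 has made 41% of its change in bond order. On average the two forming and breaking bonds stand at 50% of their change in bond order, with a synchronicity of 0.83 at the transition state. The blind forecast that the transition state would be central holds: the transition state is central.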